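`C/[CH:1]=[CH:2]/[N:8](C)[C:9](=O)O`

A methyl group and a hydrogen sit on C1, a hydrogen and a nitrogen sit on C2, and that nitrogen, N8, carries a second methyl group and the carboxyl carbon C9: that much you can read off the left side of `C/[CH:1]=[CH:2]/[N:8](C)[C:9](=O)O>>C[CH:1]([C:9](=O)O)/[CH:2]=[N:8]/C`. What is called its class here: steps of two public data sets, computed anew, whose bonds form, break and change in order between the same elements and in the same pattern as this one's.

So what is the molecule on the left? It is a carbamic acid: C9 bears a carbonyl oxygen and a hydroxyl group, and its remaining bond runs to N8. The same nitrogen also holds a propenyl chain, with C1 and C2 as the two carbons of its double bond and C2 as the one joined to N8. You have one molecule here and no partner, and whatever changes, changes within it.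

Which atoms take part? Four of them: C1, C2, N8 and C9. Now go through the arrow bond by bond. Where does C9 end up? On C1: N8-C9 breaks, and the new bond C9-C1 forms. And what becomes of the chain? C2-C1 drops to a single bond, and N8-C2 rises to a double bond. Does any hydrogen move? None does, and C9 keeps its carbonyl oxygen and its hydroxyl group.

The molecule on the right is an imine that carries a carboxylic acid: C1 now bears the carboxyl group beside its methyl group and its hydrogen, and N8 is doubly bonded to C2. At the saddle point, the reacting atoms form a ring of four atoms.

On geometries from B3LYP-D3(BJ)/def2-SVP throughout: electronic energies in the gas phase, with barriers from the minimum at the reactant end of the path. This step's barrier reads 58.8 kcal/mol at M06-2X/def2-TZVP and 56.8 kcal/mol at ωB97M-V/def2-TZVP, a move by -2.0 kcal/mol. In its class, 196 steps computed alike, the same change comes to -1.6 kcal/mol in the median and to between -2.2 kcal/mol and 0.0 kcal/mol in eight of ten: this step lies inside that span. A next step of this class computed alike: its barrier at M06-2X/def2-TZVP plus the class's median, give or take 1.6 kcal/mol, is what to expect at ωB97M-V/def2-TZVP: it held in eight of ten or more of these steps. On this step itself 58.8 kcal/mol with the median added gives 57.2 kcal/mol, 0.4 kcal/mol from the 56.8 kcal/mol at ωB97M-V/def2-TZVP: within that allowance; taken as it is, the barrier at M06-2X/def2-TZVP misses that at ωB97M-V/def2-TZVP by 2.0 kcal/mol; this step is one of the 196 steps counted.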